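`[CH:9]#[N+:7][O-:8].FC(F)(F)[N:2]=[CH2:1]`

I start with what stays the same in both reactions. The partner is `FC(F)(F)[N:2]=[CH2:1]` each time: C1 double-bonded to N2, the trifluoromethyl group on N2. The other molecule always has the chain C9, N7, O8, with C9 triple-bonded to N7 and N7 single-bonded to O8. I write out the hydrogen member: `[CH:9]#[N+:7][O-:8].FC(F)(F)[N:2]=[CH2:1]>>FC(F)(F)[N:2]1[CH:9]=[N:7][O:8][CH2:1]1`. I read it step by step. C9-N2 forms. O8-C1 forms. Those are the two new bonds. N2-C1 drops to a single bond, and C9-N7 drops to a double bond. The new ring has five atoms: N2, C9, N7, O8 and C1. All of that is common to both.

Now the one change. The methyl member starts from `C[C:9]#[N+:7][O-:8]`. A methyl group stands on C9, where the hydrogen member has its hydrogen. The change sits directly on a reacting atom. That atom takes a new bond. Everything else in the two drawings is identical.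

I have two open questions. What happens to the barrier? What happens at C9 and at N2, its new partner?

Barrier first. I need an energy now: barriers are counted from the separated molecules; unless something else is named they are given in electronic energy, in the gas phase, at ωB97M-V/def2-TZVP//B3LYP-D3(BJ)/def2-SVP. In the calculation, from the hydrogen member to the methyl member the barrier in electronic energy above the separated molecules at ωB97M-V/def2-TZVP//B3LYP-D3(BJ)/def2-SVP in the gas phase goes down by 4.1 kcal/mol, from 11.9 kcal/mol to 7.8 kcal/mol.

Next I look at each transition state on its own. Charges are IAO charges and bond orders are Wiberg bond orders in the IAO basis, at B3LYP-D3(BJ)/def2-SVP. The transition state is early in both members. The methyl group stands on C9. The bond to ask about next is C9-N2. The other new bond is O8-C1. Which of the two has come further in each member? At the transition state of the hydrogen member, C9-N2 and O8-C1 are about equally far along. At the transition state of the methyl member, O8-C1 and C9-N2 are about equally far along.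

I set the members side by side now. The two members are about the same in the share of its change in bond order that C9-N2 has made, the share of its change in bond order that O8-C1 has made, the charge on O8 and the charge on C1, all at the transition state. I leave those and go to what differs.

I turn to C9, the atom with the change. The charge on C9 at the transition state of the hydrogen member, -0.06 e, is more negative than that at the transition state of the methyl member, 0.13 e. Now N2, the atom that C9 is bonding to. The charge on N2 at the transition state of the methyl member, -0.34 e, is more negative than that at the transition state of the hydrogen member, -0.30 e.

Where does each step end? Each ends at the closed ring. Comparing the two ends, the reaction energy in electronic energy between the separate, relaxed molecules of the two sides at ωB97M-V/def2-TZVP//B3LYP-D3(BJ)/def2-SVP in the gas phase for the methyl member, -45.3 kcal/mol, is lower than that for the hydrogen member, -44.0 kcal/mol.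

I take one more look at the pair of barriers. The barrier in electronic energy above the separated molecules at B3LYP-D3(BJ)/def2-SVP in the gas phase for the methyl member, 5.0 kcal/mol, is lower than that for the hydrogen member, 8.7 kcal/mol.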